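`c1ccc([N-:9][N+:3]#[CH:7])cc1.COC(=O)OC[C:2]#[CH:1]`

I start with the ring of five atoms where the bonds change: N9, N3 and C7 from one molecule, C1 and C2 from the other. Here is the step as drawn: `c1ccc([N-:9][N+:3]#[CH:7])cc1.COC(=O)OC[C:2]#[CH:1]>>COC(=O)OC[c:2]1[n:9](-c2ccccc2)[n:3][cH:7][cH:1]1`.

I read the left side. C7 carries one hydrogen and is joined to N3. N3 bears the plus charge. N9 bears the minus charge and carries the phenyl ring. In the second molecule, C1 is the terminal carbon of the triple bond. C2 is its inner partner and carries the methylene group of the methyl carbonate.

Now the right side. Two bonds form: C7-C1 and N9-C2. C1-C2 and N3-C7 start as triple bonds and end as aromatic bonds inside the new ring. The methyl carbonate chain stays untouched on C2, and the phenyl ring stays on N9.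

The step drawn here, read from left to right, is a 1,3-dipolar cycloaddition of a nitrile imine to an alkyne.

That settles the connectivity and gives me no height. I write down what is open. How high is the climb to the saddle point? How far does that figure move with another level on the same geometries? How far does it move in a continuum solvent? Where does the step end?

I fix my reference now: the setting, unless another is named: electronic energy, ωB97M-V/def2-TZVP//B3LYP-D3(BJ)/def2-SVP, the gas phase, with a barrier measured from the separated molecules.

I take the height. The saddle point stands at a barrier of 5.9 kcal/mol in electronic energy above the separated molecules at ωB97M-V/def2-TZVP//B3LYP-D3(BJ)/def2-SVP in the gas phase.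

Next I hold the structures still and change only the level: the barrier in electronic energy above the separated molecules in the gas phase, always with the saddle point and the minima on both sides as optimised at B3LYP-D3(BJ)/def2-SVP, comes to 2.1 kcal/mol at B3LYP-D3(BJ)/def2-SVP, 4.0 kcal/mol at M06-2X/6-31G(d), 3.5 kcal/mol at PBE0-D3(BJ)/def2-TZVP and 5.9 kcal/mol at ωB97M-V/def2-TZVP.

I measure each shift against the level that made the geometries. One comparison comes with the first alternative: in electronic energy in the gas phase, the change from B3LYP-D3(BJ)/def2-SVP to M06-2X/6-31G(d)//B3LYP-D3(BJ)/def2-SVP raises the barrier, counted from the separated molecules, by 1.9 kcal/mol. I repeat the comparison with the second alternative: in electronic energy in the gas phase, the change from B3LYP-D3(BJ)/def2-SVP to PBE0-D3(BJ)/def2-TZVP//B3LYP-D3(BJ)/def2-SVP raises the barrier, counted from the separated molecules, by 1.4 kcal/mol.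

The solvent models come last, and I go through them one by one. I begin with the conductor-like model: the barrier, counted from the separated molecules, rises by 1.4 kcal/mol on the way from the gas phase into a conductor-like polarizable continuum model of acetonitrile, at B3LYP-D3(BJ)/def2-SVP, in electronic energy. I keep the solvent and switch the model: the barrier, counted from the separated molecules, moves by 0.7 kcal/mol on the way from the gas phase into the SMD (solvation model based on density) continuum model of acetonitrile, at B3LYP-D3(BJ)/def2-SVP, in electronic energy: the two values count as about the same. Now I change the solvent: the barrier, counted from the separated molecules, moves by 0.8 kcal/mol on the way from the gas phase into a conductor-like polarizable continuum model of toluene, at B3LYP-D3(BJ)/def2-SVP, in electronic energy: the two values count as about the same. One case remains: the barrier, counted from the separated molecules, moves by 0.3 kcal/mol on the way from the gas phase into the SMD (solvation model based on density) continuum model of toluene, at B3LYP-D3(BJ)/def2-SVP, in electronic energy: the two values count as about the same.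

I turn to the end of the path, the closed ring.

The step shows a -101.5 kcal/mol reaction energy in electronic energy between the minima at the two ends of the path at B3LYP-D3(BJ)/def2-SVP in the gas phase.

The step also shows a -105.3 kcal/mol reaction energy in electronic energy between the minima at the two ends of the path at ωB97M-V/def2-TZVP//B3LYP-D3(BJ)/def2-SVP in the gas phase.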